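The first thought on seeing the structures would be of a single chain closing on itself, with no second molecule involved. The step is `c1cncc([C:5](COC/[CH:7]=[CH:6]/[CH:1]=[CH2:9])=[CH2:2])c1>>c1cncc([C@@:5]23COC[C@H:7]2[CH:6]=[CH:1][CH2:9][CH2:2]3)c1`. The step drawn here, read from left to right, is an intramolecular Diels-Alder reaction.

In the reactant, C7, C6, C1 and C9 make up a chain of four carbons, with double bonds between C7 and C6 and between C1 and C9. C5 and C2 share a third double bond, and C2 is a methylene end. C5 also bears a pyridine ring and a methylene group. That group leads through an ether oxygen and a second methylene group to C7, so the tether between C5 and C7 holds three atoms. Two bonds must form, C9-C2 and C7-C5. C1-C6 rises to a double bond, while C9-C1, C6-C7 and C2-C5 each drop to a single bond. The product holds a six-membered carbocycle fused to a five-membered ring with the ether oxygen in it, and C5 becomes a quaternary carbon that keeps the pyridine ring. The transition state examined here has the trans shape.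

The forecaster reasoned that the two forming bonds would be unequal. It thought that C9 and C2 would approach freely as unsubstituted methylene ends, and it expected C9-C2 to be the bond that came in closer. The forecaster argued that bringing the substituted carbons C5 and C7 together would be costly. It also reasoned that the aryl ring should hold on to its conjugation with the alkene for as long as possible, so it expected C7-C5 to stay stretched. The forecaster judged that the alkene of C5 and C2 would carry no electronic activation beyond that conjugation. It expected the diene to be a plain terminal one. It also expected the short tether to add some energy in the trans arrangement. The forecaster concluded that one bond well along and the other still long should put the transition state centrally between reactant and product.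

The calculation now takes over from the structures. The path runs in one stage. At the saddle point, the optimised structure has a C9-C2 distance of 2.20 Å at the transition state. The forecast of 2.15 Å for C9-C2 came out 0.05 Å too short, which counts as a hit. For the pair of substituted carbons, the same structure has a C7-C5 distance of 2.33 Å. The forecast of 2.45 Å for C7-C5 came out 0.12 Å too long, which counts as a hit. C7-C5 at the transition state, 2.33 Å, is longer than C9-C2, 2.20 Å. Beyond the saddle point, the path ends with a C9-C2 distance of 1.56 Å at the product end of the path and a C7-C5 distance of 1.56 Å.

How high does the step stand? What follows is electronic energy at B3LYP-D3(BJ)/def2-TZVP on geometries from B3LYP-D3(BJ)/def2-SVP in the gas phase wherever nothing else is named, with each barrier counted from the reactant at its lowest located minimum. For the step as drawn, the calculation gives a barrier in electronic energy above the reactant at its lowest located minimum at B3LYP-D3(BJ)/def2-TZVP//B3LYP-D3(BJ)/def2-SVP in the gas phase that comes to 22.7 kcal/mol. The blind forecast of 26.0 kcal/mol for the barrier in electronic energy above the reactant at its lowest located minimum at B3LYP-D3(BJ)/def2-TZVP//B3LYP-D3(BJ)/def2-SVP in the gas phase came out 3.3 kcal/mol too high. The closure of the two rings comes with a reaction energy in electronic energy between the separate, relaxed molecules of the two sides at B3LYP-D3(BJ)/def2-TZVP//B3LYP-D3(BJ)/def2-SVP in the gas phase that comes to -19.2 kcal/mol.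

How far have the bonds changed at the saddle point? The bond orders are of Wiberg's kind, in the IAO basis and the charges are IAO charges, at B3LYP-D3(BJ)/def2-SVP. The two new links carry a bond order of 0.41 for C9-C2 at the transition state and a bond order of 0.25 for C7-C5. The three drawn double bonds stand at a bond order of 1.49 for C9-C1, a bond order of 1.51 for C6-C7 and a bond order of 1.45 for C2-C5. The link between the two double bonds of the chain has a bond order of 1.36 for C1-C6.

What of the charges on the four carbons that take part in the new bonds? The methylene end of the chain carries -0.29 e on C9 at the reactant end of the path and -0.26 e on C9 at the transition state. Its partner has -0.29 e on C2 at the reactant end of the path and -0.27 e on C2 at the transition state. At the tethered end of the chain stand -0.15 e on C7 at the reactant end of the path and -0.13 e on C7 at the transition state. The carbon that bears the pyridine ring has 0.00 e on C5 at the reactant end of the path and -0.01 e on C5 at the transition state.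

The position of the saddle point along the path comes from the forming bonds. C9-C2 stands at 41% of its change in bond order, and C7-C5 stands at 27% of its change in bond order. On average the two forming bonds stand at 34% of their change in bond order, with a synchronicity of 0.79 at the transition state. The blind forecast that the transition state would be central does not hold: the transition state is early. With the geometries unchanged, a better level, ωB97M-V/def2-TZVP, gives this step a reaction energy of -29.7 kcal/mol.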